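As drawn, `C[C:9](=O)[C:6](C)(C)[CH2:4][NH2:5]` carries its reacting atoms in a short chain. C9 is the carbonyl carbon of an acetyl group, bonded to a methyl group, to the oxygen and to C6. C6 is quaternary: besides C9 it holds two methyl groups and the methylene carbon C4. C4 in turn bears the primary amino nitrogen N5. The products are `C[C:6](C)=[CH2:4]` and `C[C:9](=O)[NH2:5]`, an alkene and an amide.

Reading one side against the other gives the list of changes. The new bond C9-N5 forms and joins the nitrogen to the carbonyl carbon. C6-C9 breaks, which releases the acetyl group from the quaternary centre. C4-N5 breaks, which frees the nitrogen from its methylene carbon. C6-C4 rises to a double bond and becomes the alkene of the hydrocarbon product. At the saddle point the reacting atoms C9, C6, C4 and N5 form a ring of four atoms.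

Two questions remain open once the structures have been read. How high is the barrier of such a fragmentation through a four-membered ring of reacting atoms? And by how much does the number differ from one level to another on the same set of optimised structures?

A convention is needed at this point: the level is B3LYP-D3(BJ)/def2-SVP in the gas phase and the energies are given in electronic energy, unless something else is named; a barrier is counted from the minimum at the reactant end of the path. For the step itself the calculation gives a 60.3 kcal/mol barrier in electronic energy above the minimum at the reactant end of the path at B3LYP-D3(BJ)/def2-SVP in the gas phase. The balance between the two ends is a reaction energy of -3.0 kcal/mol in electronic energy between the minima at the two ends of the path at B3LYP-D3(BJ)/def2-SVP in the gas phase.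

The other treatments are taken one after another, in the order of their names. Here the result is a 60.8 kcal/mol barrier in electronic energy above the minimum at the reactant end of the path at B3LYP/def2-SVP//B3LYP-D3(BJ)/def2-SVP in the gas phase, and going from B3LYP-D3(BJ)/def2-SVP to B3LYP/def2-SVP//B3LYP-D3(BJ)/def2-SVP, in electronic energy in the gas phase, moves the barrier, counted from the minimum at the reactant end of the path, by 0.5 kcal/mol, which counts as about the same. The accompanying value for the products is a reaction energy of -5.2 kcal/mol in electronic energy between the minima at the two ends of the path at B3LYP/def2-SVP//B3LYP-D3(BJ)/def2-SVP in the gas phase.

Next in the series stands a 66.1 kcal/mol barrier in electronic energy above the minimum at the reactant end of the path at M06-2X/def2-TZVP//B3LYP-D3(BJ)/def2-SVP in the gas phase. Against the starting value, going from B3LYP-D3(BJ)/def2-SVP to M06-2X/def2-TZVP//B3LYP-D3(BJ)/def2-SVP, in electronic energy in the gas phase, raises the barrier, counted from the minimum at the reactant end of the path, by 5.8 kcal/mol. This level also yields a reaction energy of -0.6 kcal/mol in electronic energy between the minima at the two ends of the path at M06-2X/def2-TZVP//B3LYP-D3(BJ)/def2-SVP in the gas phase.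

The remaining entry of the series returns a 66.1 kcal/mol barrier in electronic energy above the minimum at the reactant end of the path at ωB97M-V/def2-TZVP//B3LYP-D3(BJ)/def2-SVP in the gas phase, with a reaction energy of -0.4 kcal/mol in electronic energy between the minima at the two ends of the path at ωB97M-V/def2-TZVP//B3LYP-D3(BJ)/def2-SVP in the gas phase. As for its displacement, going from B3LYP-D3(BJ)/def2-SVP to ωB97M-V/def2-TZVP//B3LYP-D3(BJ)/def2-SVP, in electronic energy in the gas phase, raises the barrier, counted from the minimum at the reactant end of the path, by 5.8 kcal/mol.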